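`C[C:8](=O)[C@@:9]1(C2CCCC2)[CH:5]=[CH:4][CH:3]=[CH:2]1`

The acetyl group and a cyclopentyl group sit on one ring carbon, C9. This carbon carries no hydrogen: its four bonds go to the ring neighbours C5 and C2, to the acetyl carbon C8 and to the cyclopentyl group. C5, right next to it, carries a hydrogen and a double bond to C4. C3 and C2 share the second double bond of the ring, and a single bond joins C4 to C3. C8 carries a methyl group and the carbonyl oxygen. Which of these atoms change their partners?

The reaction as drawn is `C[C:8](=O)[C@@:9]1(C2CCCC2)[CH:5]=[CH:4][CH:3]=[CH:2]1>>C[C:8](=O)[C@@H:5]1[C:9](C2CCCC2)=[CH:2][CH:3]=[CH:4]1`. The acetyl group leaves C9 and lands on C5, a direct neighbour of its old position. So one bond breaks, C8-C9, and one new bond forms, C8-C5. The acetyl carbon C8 is the atom that changes partners: its bonds to the methyl group and to the oxygen stay as drawn. The cyclopentyl group stays on C9, and the hydrogen stays on C5. Reactant and product are isomers.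

What becomes of the two double bonds? C5-C4 drops to a single bond, and C3-C2 drops to a single bond. C9-C2 rises to a double bond, and C4-C3 rises to a double bond. The ring as drawn has five atoms on both sides of the arrow, and it still holds two double bonds. C5 now takes the place that C9 had, as the one ring carbon with four single bonds.

How high is the barrier to this shift?

No structure was relaxed in a solvent: each number there rests on single points at the gas-phase geometries and is set against the gas phase; energies are electronic, at B3LYP-D3(BJ)/def2-SVP, the barrier counted from the minimum at the reactant end of the path; 0.5 kcal/mol or less counts as about the same. The calculation gives this shift a barrier of 19.8 kcal/mol in the gas phase.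

In the conductor-like model acetonitrile raises the barrier by 0.7 kcal/mol and toluene raises it by 0.4 kcal/mol: the second counts as about the same as in the gas phase. In SMD acetonitrile raises the barrier by 0.4 kcal/mol and toluene leaves it unchanged to the tenth of a kcal/mol: both count as about the same as in the gas phase. The conductor-like model and SMD lie within 0.5 kcal/mol of each other in the barrier, for each solvent.

By charge is meant the IAO charge. The labelled atoms are C8, the carbonyl carbon of the acetyl group, and the ring carbons C9, C5, C4, C3 and C2; at them C8-C9 breaks, C8-C5 forms, C9-C2 and C4-C3 rise to double bonds, and C5-C4 and C3-C2 drop to single bonds. Signs aside, the labelled atoms bear about as much charge at the transition state as at the reactant end of the path. Of every 100 steps computed alike whose labelled atoms bear about as much charge, signs aside, at the transition state, acetonitrile in the conductor-like model lowers the barrier in 46, leaves it about the same in 36 and raises it in 18: this step is one of the 18 with the higher barrier; in SMD acetonitrile leaves this step's barrier about the same.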